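In `O=[C:4]1C[CH:6]([OH:3])[CH2:1]1>>O=[C:4](C[CH:6]=[CH2:1])[OH:3]`, O3-C4 has to be made, and C4-C1 and O3-C6 have to be broken: what does this step do to the molecule, and what barrier does the calculation give for it? This step is classed by the bonds that change in it: a carbon-oxygen bond forms, a carbon-carbon bond breaks, a carbon-oxygen bond breaks and a carbon-carbon single bond becomes a double bond; the other members are steps that start from one molecule, taken from two public data sets and computed anew, that share this pattern. In the steps of one class the same bonds change and the same ones share an atom; the members have at most 10 non-hydrogen atoms.

The reactant is a cyclobutanone, a ring of four carbon atoms: the carbonyl carbon C4, the methylene C1, the carbon C6 and a second methylene that links C6 back to C4. C6 bears one hydrogen and the hydroxyl group whose oxygen is O3. C4 and C6 stand at opposite corners of the ring, and C1 is bonded to both. At the saddle point the reacting atoms form a ring of four atoms: O3, C4, C1 and C6. Loss of C4-C1 opens the carbon ring into a chain, and C6-C1 rises to a double bond. The product is a carboxylic acid: C4 now bears O3 as its hydroxyl group beside the carbonyl oxygen. C6 and C1 make up a vinyl end on the remaining methylene, with one hydrogen on C6 and two on C1.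

Gas phase, electronic energies, barriers from the minimum at the reactant end of the path; the geometries come from B3LYP-D3(BJ)/def2-SVP. At B3LYP/def2-SVP this step's barrier is 70.0 kcal/mol, at B3LYP-D3(BJ)/def2-SVP 69.2 kcal/mol: a move by -0.8 kcal/mol. Over 343 steps of the class, computed alike, that change has a median of -0.1 kcal/mol; its middle eight tenths run from -0.8 kcal/mol to +0.4 kcal/mol: this step lies at the lower edge of that span. The class's median move is small, -0.1 kcal/mol, so it is the allowance that counts; for a next step of this class computed alike, add the class's median to its barrier at B3LYP/def2-SVP and allow 0.7 kcal/mol either way for the barrier at B3LYP-D3(BJ)/def2-SVP: of the steps counted, eight of ten or more bear that out. Taken as it is, this step's barrier at B3LYP/def2-SVP misses the one at B3LYP-D3(BJ)/def2-SVP by 0.8 kcal/mol; once the median is added the distance is 0.7 kcal/mol (the sum: 69.9 kcal/mol): within the allowance. The 343 steps counted include this step.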